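The two reacting carbons of `O=[C:8]=[CH:5]/[CH:4]=[C:3](/c1ccncc1)[CH:7]=[CH2:1]>>O=[C:8]1[CH2:1][CH:7]=[C:3](c2ccncc2)[CH:4]=[CH:5]1` are C8, the central carbon of a ketene group, and C1, the methylene end of a vinyl group. As drawn, from left to right, this step is a six-electron ring closure of a dienylketene to a cyclohexa-2,4-dienone. The reactant is an open chain. C8 carries the oxygen and is doubly bonded to C5; C5 is joined by a single bond to C4, and C4 is doubly bonded to C3. C3 bears the vinyl group through C7, and it also bears a pyridyl ring, attached through the ring carbon opposite the ring nitrogen. C4, C5 and C7 each carry one hydrogen, and C1 carries two. The pyridyl ring stands on neither reacting carbon: C3 lies two bonds from C1 and three bonds from C8. The product is a cyclohexadienone whose six-membered ring runs C8, C1, C7, C3, C4, C5, with C3 opposite the ketone carbon C8. C8-C1 is the new bond, and it closes the ring. No bond is gone between any two atoms. C5-C4 and C3-C7 rise to double bonds. C8-C5, C4-C3 and C7-C1 drop to single bonds. A reaction energy is the difference between the minima at the two ends of the path; electronic energies in the gas phase are used throughout; both levels are run on one set of geometries, from B3LYP-D3(BJ)/def2-SVP. The reaction energy of this step is -26.5 kcal/mol at M06-2X/def2-TZVP, -28.5 kcal/mol at ωB97M-V/def2-TZVP; that is a shift of -2.0 kcal/mol. Over 67 counted steps of this class, the shift has its median at -2.0 kcal/mol; -2.4 kcal/mol to -1.8 kcal/mol holds eight of ten; this step is among those counted and lies inside that span. As to a further step of the class, take 2.0 kcal/mol off its reaction energy at M06-2X/def2-TZVP to estimate the one at ωB97M-V/def2-TZVP, allowing 0.4 kcal/mol, as far as that span reaches from the median; what the margin covers is the shift's spread among the counted steps, not the error of either level. Worked on this step, -26.5 kcal/mol less 2.0 kcal/mol makes -28.5 kcal/mol: the value at ωB97M-V/def2-TZVP, to the tenth.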